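The bonds that have to be made and broken stand between the labelled atoms of `[CH:5]#[N+:3][S-:2].C[C:4](C)=[CH:6]c1cccc(F)c1>>C[C:4]1(C)[CH:5]=[N:3][S:2][C@@H:6]1c1cccc(F)c1`. As drawn, from left to right, this step is a 1,3-dipolar cycloaddition of a nitrile sulfide to an alkene.

Which bonds are new? Two bonds form, C5-C4 and S2-C6. C5-C4 joins the carbon end of the nitrile sulfide to the alkene carbon C4, and S2-C6 joins its sulfur end to the alkene carbon C6.

Which bonds are broken? As drawn, no bond breaks outright, and two bonds change their order. C5-N3 drops from a triple to a double bond, and C4-C6 drops to a single bond. The bond between nitrogen and sulfur is drawn single on both sides.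

What does the nitrile sulfide bring to these bonds? It is a chain of three heavy atoms, C5, N3 and S2. C5 bears one hydrogen beside its triple bond to N3. N3 carries a formal positive charge, and S2, at the end of the chain, a formal negative charge.

What sits on the alkene? C4 bears two methyl groups and no hydrogen. C6 bears one hydrogen and a phenyl ring, and that ring carries a fluorine atom meta to the carbon bonded to C6. The carbon with the two methyl groups takes C5, and the carbon with the ring takes S2.

What is new in the product? It holds a ring of five atoms, running C4, C5, N3, S2, C6 and back to C4, and it has no formal charge. C4 now has two methyl groups and two ring neighbours, C5 keeps its hydrogen, and C6 is drawn as a stereocentre.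

B3LYP-D3(BJ)/def2-SVP, gas phase, for energies, geometries and harmonic frequencies alike; in this class two molecules meet at the saddle point, and both barriers count from the separated molecules. Zero-point energy is what a molecule's vibrations keep at absolute zero; a barrier takes in its change from starting point to saddle point. In electronic energy 6.3 kcal/mol, with zero-point energy 7.3 kcal/mol: this reaction's correction comes to +1.0 kcal/mol. 491 reactions counted for the class: a median correction of +1.0 kcal/mol, four in five between +0.7 kcal/mol and +1.3 kcal/mol. What to try on a further reaction of the class: add 1.0 kcal/mol, allow a margin of 0.3 kcal/mol; at least four cases in five stayed inside that. 6.3 kcal/mol plus 1.0 kcal/mol makes 7.3 kcal/mol; computed: 7.3 kcal/mol; the gap, 0.0 kcal/mol, lies inside the margin.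

How often such an estimate holds was counted on some computed cases of the class; for further cases it may hold less often.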